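Read from left to right, `C[C:5](C#N)=[N+:2]=[N-:8].C1CC[C:9](=[S:3])C1>>C[C@@:5]1(C#N)[N:2]=[N:8][C:9]2(CCCC2)[S:3]1` places a methyl group and a cyano group on C5, the carbon of the diazo compound, with a formal positive charge on the neighbouring N2 and a formal negative charge on the terminal N8, while C9, double-bonded to S3, belongs to a five-membered carbocycle and has a methylene group on either side. As drawn, from left to right, this step is a 1,3-dipolar cycloaddition of a diazo compound to a thiocarbonyl group. Two bonds form in this step: C5-S3 and N8-C9. C5-N2 drops to a single bond, and S3-C9 drops to a single bond. The drawn product carries no formal charges. Its new five-membered ring contains C5, N2, N8, C9 and S3. C9 is a spiro centre, shared by this ring and the carbocycle. C5 has four different neighbours in the product: the methyl group, the cyano group, N2 and S3. The drawing gives this stereocentre one configuration. Barriers are heights above the separated molecules; a solvent model enters by single points alone, on the geometries optimised in the gas phase; one level serves throughout, B3LYP-D3(BJ)/def2-SVP, and the energies are electronic. For this step the calculation gives a barrier of 5.3 kcal/mol in the gas phase and of 8.0 kcal/mol in a conductor-like polarizable continuum model of acetonitrile; that makes a shift of +2.7 kcal/mol. Among the steps counted for the class, 46 in all, the barrier shifts by a median of +1.8 kcal/mol, in eight of ten steps by +0.8 kcal/mol to +2.6 kcal/mol; this step belongs to those counted and lies above that span. As for a further step of this class, add 1.8 kcal/mol to the value in the gas phase, and the result estimates that step's barrier in the conductor-like model of acetonitrile, plus or minus 1.0 kcal/mol, the farthest that the span runs from its median; the margin speaks of the shift alone and leaves open whether the continuum model is right; with 1.0 kcal/mol of margin on 1.8 kcal/mol, eight cases of ten share the sign of the shift, while its size runs from +0.8 kcal/mol to +2.6 kcal/mol. Worked through for this step, 5.3 kcal/mol plus 1.8 kcal/mol equals 7.1 kcal/mol, and the calculation in the conductor-like model of acetonitrile has 8.0 kcal/mol, and that leaves 0.9 kcal/mol, inside the margin; with nothing added the gap would be 2.7 kcal/mol; the margin goes by the span's longer side, so a step past the end that lies nearer the median may still be inside it.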